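Let us put the step on the board: `C=C/[C:1](C(=O)N(C)C)=[CH:2]\[CH:6]=[CH:8]/[CH3:9]>>C=C[C@@H:1](C(=O)N(C)C)/[CH:2]=[CH:6]\[CH:8]=[CH2:9]`. C1 carries the dimethylamide group and a vinyl group, and it is double-bonded to C2. C2 is joined to C6, C6 is double-bonded to C8, and C8 carries C9, a methyl end that holds H9. On the right, C1 holds the former H9 as a saturated carbon, and C9 is a methylene end. So H9-C9 breaks and H9-C1 forms. C2-C1 drops to a single bond, C6-C2 rises to a double bond, C8-C6 drops to a single bond, and C9-C8 rises to a double bond. The step drawn here, read from left to right, is a [1,5]-sigmatropic hydrogen shift.

Now we take the forecast made from the structures alone. The forecaster reasoned that the dimethylamide group should accept some negative character as the hydrogen arrives at C1. The forecaster thought that the vinyl group should extend delocalization at the transition state. Both groups should lower the barrier relative to the parent shift. The need for an s-cis arrangement should push the other way, and the methyl at C9 would offer no extra stabilization. The forecaster concluded that the lowering should win on balance. For the far end of the path, the forecaster reasoned that the product should lose conjugation. The amide and the vinyl group would both be isolated on the saturated C1, and the terminal alkene at C9 would be less substituted. That loss should outweigh any relief in the Z-configured reactant, so the step should be uphill.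

Time for the calculation. Unless the sentence names something else, read every energy as electronic energy at ωB97M-V/def2-TZVP on geometries from B3LYP-D3(BJ)/def2-SVP in the gas phase and every barrier as measured from the reactant at its lowest located minimum. The climb to the saddle point comes out as a 43.4 kcal/mol barrier at ωB97M-V/def2-TZVP//B3LYP-D3(BJ)/def2-SVP in the gas phase, in electronic energy, above the reactant at its lowest located minimum. The blind forecast of 35.0 kcal/mol for the barrier in electronic energy above the reactant at its lowest located minimum at ωB97M-V/def2-TZVP//B3LYP-D3(BJ)/def2-SVP in the gas phase lies 8.4 kcal/mol under the calculated value.

We go through the kinds of energy one at a time. With zero-point energy included, we have a 40.4 kcal/mol barrier at ωB97M-V/def2-TZVP//B3LYP-D3(BJ)/def2-SVP in the gas phase, in electronic energy with zero-point energy, above the reactant at its lowest located minimum. In enthalpy we write a 39.6 kcal/mol barrier at ωB97M-V/def2-TZVP//B3LYP-D3(BJ)/def2-SVP in the gas phase, in enthalpy, above the reactant at its lowest located minimum. The harmonic free energy stands at a 41.7 kcal/mol barrier at ωB97M-V/def2-TZVP//B3LYP-D3(BJ)/def2-SVP in the gas phase, in free energy (harmonic, 1 atm), above the reactant at its lowest located minimum. Treating the low modes after Grimme, we arrive at a 41.4 kcal/mol barrier at ωB97M-V/def2-TZVP//B3LYP-D3(BJ)/def2-SVP in the gas phase, in free energy (low modes after Grimme, 1 atm), above the reactant at its lowest located minimum. The standard state of a free energy says at which reference pressure or concentration each species is counted, and for dissolved species that is a fixed concentration. On the molar scale the harmonic treatment gives a 41.7 kcal/mol barrier at ωB97M-V/def2-TZVP//B3LYP-D3(BJ)/def2-SVP in the gas phase, in free energy (harmonic, 1 M), above the reactant at its lowest located minimum. On that same scale the low modes after Grimme give a 41.4 kcal/mol barrier at ωB97M-V/def2-TZVP//B3LYP-D3(BJ)/def2-SVP in the gas phase, in free energy (low modes after Grimme, 1 M), above the reactant at its lowest located minimum.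

Now to where the step leads. The calculation finds a 5.2 kcal/mol reaction energy at ωB97M-V/def2-TZVP//B3LYP-D3(BJ)/def2-SVP in the gas phase, in electronic energy, between the minima at the two ends of the path. We also have a 7.2 kcal/mol reaction energy at B3LYP-D3(BJ)/def2-SVP in the gas phase, in electronic energy, between the minima at the two ends of the path. Our last entry is a 5.3 kcal/mol reaction energy at ωB97M-V/def2-TZVP//B3LYP-D3(BJ)/def2-SVP in the gas phase, in electronic energy, between the reactant and the product, each at its lowest located minimum. The blind forecast of 4.0 kcal/mol for the reaction energy in electronic energy between the reactant and the product, each at its lowest located minimum at ωB97M-V/def2-TZVP//B3LYP-D3(BJ)/def2-SVP in the gas phase lies 1.3 kcal/mol under the calculated value and counts as a hit.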